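Student: When a paper quotes "the barrier" of this cycloaddition, which number does it mean?

Tutor: Begin with the drawn structures. The diene `[CH2:4]=[CH:5]/[CH:9]=[CH:7]/SC` carries a methylthio group on its end carbon C7, while its other end, C4, is an unsubstituted methylene. In `[CH2:6]=[CH:1]C=O` the aldehyde group sits on C1, and C6 is the free methylene end. C4-C1 forms and C7-C6 forms, closing a cyclohexene; C5-C9 rises to a double bond, while C4-C5, C7-C9 and C1-C6 drop to single bonds. In the product `CS[C@H:7]1[CH:9]=[CH:5][CH2:4][C@@H:1](C=O)[CH2:6]1` the sulfur group stands on C7 and the aldehyde group on C1.

The forecaster reasoned that sulfur would push electron density into the diene while the aldehyde group would pull it out of the alkene. It reasoned that this pairing should ease the climb. The forecaster judged the orientation drawn to be the poorer pairing of the polarised ends, so it expected a climb somewhat above that of the other orientation. For the reaction energy it expected the usual release on trading two pi bonds for two sigma bonds, and it thought that the lost conjugation on both partners would temper this.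

Now the convention: unless something else is named, an energy here is an electronic energy at ωB97M-V/def2-TZVP on geometries from B3LYP-D3(BJ)/def2-SVP in the gas phase, and a barrier is counted from the separated molecules. For the saddle point, a ring of six reacting atoms in endo shape, the calculation finds a 16.8 kcal/mol barrier in electronic energy above the separated molecules at ωB97M-V/def2-TZVP//B3LYP-D3(BJ)/def2-SVP in the gas phase. On the height, the blind forecast of 17.0 kcal/mol for the barrier in electronic energy above the separated molecules at ωB97M-V/def2-TZVP//B3LYP-D3(BJ)/def2-SVP in the gas phase was 0.2 kcal/mol too high, which counts as a hit. Across the whole step the two sides are separated by a -43.6 kcal/mol reaction energy in electronic energy between the separate, relaxed molecules of the two sides at ωB97M-V/def2-TZVP//B3LYP-D3(BJ)/def2-SVP in the gas phase. The blind forecast of -35.0 kcal/mol for the reaction energy in electronic energy between the separate, relaxed molecules of the two sides at ωB97M-V/def2-TZVP//B3LYP-D3(BJ)/def2-SVP in the gas phase was 8.6 kcal/mol too high.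

Next, change the kind of energy. With vibrations included, going from electronic energy to electronic energy with zero-point energy at B3LYP-D3(BJ)/def2-SVP in the gas phase raises the barrier, counted from the separated molecules, by 2.5 kcal/mol. As an enthalpy, the same saddle point stands as an 18.0 kcal/mol barrier in enthalpy above the separated molecules at ωB97M-V/def2-TZVP//B3LYP-D3(BJ)/def2-SVP in the gas phase. The free energy comes out as a 33.2 kcal/mol barrier in free energy (harmonic, 1 atm) above the separated molecules at ωB97M-V/def2-TZVP//B3LYP-D3(BJ)/def2-SVP in the gas phase. In the treatment of low modes after Grimme, each vibration's entropy lies between that of a harmonic oscillator and that of a free rotor, closer to the rotor the softer the vibration, while zero-point energy and enthalpy stay harmonic. That treatment yields a 33.3 kcal/mol barrier in free energy (low modes after Grimme, 1 atm) above the separated molecules at ωB97M-V/def2-TZVP//B3LYP-D3(BJ)/def2-SVP in the gas phase. Changing the standard state as well leaves a 31.4 kcal/mol barrier in free energy (low modes after Grimme, 1 M) above the separated molecules at ωB97M-V/def2-TZVP//B3LYP-D3(BJ)/def2-SVP in the gas phase.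

Finally, the starting point of the count. The two partners form a complex, and from it the optimised structures give a 19.7 kcal/mol barrier in electronic energy above the complex of the two partners at ωB97M-V/def2-TZVP//B3LYP-D3(BJ)/def2-SVP in the gas phase. In free energy the same zero gives a 23.1 kcal/mol barrier in free energy (harmonic, 1 atm) above the complex of the two partners at ωB97M-V/def2-TZVP//B3LYP-D3(BJ)/def2-SVP in the gas phase. As for the distance between the two zeros, counted from the complex of the two partners the barrier in electronic energy at B3LYP-D3(BJ)/def2-SVP in the gas phase is 5.7 kcal/mol higher than counted from the separated molecules. One caution: in a basis of this size each partner borrows the other's basis functions once the two are close, which lowers the complex and the transition state by a few kcal/mol against the separated molecules (basis-set superposition).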